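`C=CC[N+:3](=[CH2:9])[O-:4].COC[C:2](C)=[CH2:5]`

Begin with the ring of five reacting atoms at the saddle point, the ring in which the bonds change: C9, N3, O4, C5 and C2. Here is the step as drawn: `C=CC[N+:3](=[CH2:9])[O-:4].COC[C:2](C)=[CH2:5]>>C=CC[N:3]1[CH2:9][C@@:2](C)(COC)[CH2:5][O:4]1`. As drawn, from left to right, this step is a 1,3-dipolar cycloaddition of a nitrone to an alkene.

Read the left side with me. In the nitrone, N3 carries the formal positive charge and O4 the formal negative charge, C9 is a methylene end double-bonded to N3, and N3 also carries an allyl group. In the alkene, C2 bears a methyl group and a methoxymethyl group and is double-bonded to the methylene end C5. What has to change? C9-C2 forms, and O4-C5 forms. C9-N3 drops to a single bond, and so does C2-C5. The right side is drawn with no formal charges, and the allyl group stands there unchanged. Methyl is the reference group on the alkene, and the saddle point is exo.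

Where do the structures come from? The saddle point and the minima on both sides were optimised at B3LYP-D3(BJ)/def2-SVP, and every other level in this lesson is a single point on those geometries. That leaves you three questions. How high is the barrier at each level? What is the reaction energy at each level? How far does each barrier lie from the value at the geometry's own level?

Start at home. The level is B3LYP-D3(BJ)/def2-SVP in the gas phase, the energies are given in electronic energy and a barrier is counted from the separated molecules, unless something else is named. The step has to pass a barrier of 8.1 kcal/mol in electronic energy above the separated molecules at B3LYP-D3(BJ)/def2-SVP in the gas phase. Its balance from one side to the other is a -31.3 kcal/mol reaction energy in electronic energy between the separate, relaxed molecules of the two sides at B3LYP-D3(BJ)/def2-SVP in the gas phase.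

Now take the levels one at a time, beginning with B3LYP-D3(BJ)/def2-TZVP. What is the barrier there? You get a barrier of 14.2 kcal/mol in electronic energy above the separated molecules at B3LYP-D3(BJ)/def2-TZVP//B3LYP-D3(BJ)/def2-SVP in the gas phase. And the balance of the step? Here you have a -22.9 kcal/mol reaction energy in electronic energy between the separate, relaxed molecules of the two sides at B3LYP-D3(BJ)/def2-TZVP//B3LYP-D3(BJ)/def2-SVP in the gas phase. How far is this barrier from the one at home? In electronic energy in the gas phase, the change from B3LYP-D3(BJ)/def2-SVP to B3LYP-D3(BJ)/def2-TZVP//B3LYP-D3(BJ)/def2-SVP raises the barrier, counted from the separated molecules, by 6.1 kcal/mol.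

Turn next to the other functional, and take its two basis sets in turn, beginning with M06-2X/6-31G(d). What does the step have to pass? You get a barrier of 9.4 kcal/mol in electronic energy above the separated molecules at M06-2X/6-31G(d)//B3LYP-D3(BJ)/def2-SVP in the gas phase. Beside it stands a -41.5 kcal/mol reaction energy in electronic energy between the separate, relaxed molecules of the two sides at M06-2X/6-31G(d)//B3LYP-D3(BJ)/def2-SVP in the gas phase. And the shift? In electronic energy in the gas phase, the change from B3LYP-D3(BJ)/def2-SVP to M06-2X/6-31G(d)//B3LYP-D3(BJ)/def2-SVP raises the barrier, counted from the separated molecules, by 1.3 kcal/mol.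

One level remains, M06-2X/def2-TZVP. Its single point gives a barrier of 15.3 kcal/mol in electronic energy above the separated molecules at M06-2X/def2-TZVP//B3LYP-D3(BJ)/def2-SVP in the gas phase. For the two sides of the step you have a -33.0 kcal/mol reaction energy in electronic energy between the separate, relaxed molecules of the two sides at M06-2X/def2-TZVP//B3LYP-D3(BJ)/def2-SVP in the gas phase. What is the shift this time? In electronic energy in the gas phase, the change from B3LYP-D3(BJ)/def2-SVP to M06-2X/def2-TZVP//B3LYP-D3(BJ)/def2-SVP raises the barrier, counted from the separated molecules, by 7.2 kcal/mol.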